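`C[C:9]1=[C:5](C)[C@@H:1](Br)[C:3]1=O>>C[C:9](/[C:5](C)=[CH:1]\Br)=[C:3]=O`

`C[C:9]1=[C:5](C)[C@@H:1](C(F)(F)F)[C:3]1=O>>C[C:9](/[C:5](C)=[CH:1]\C(F)(F)F)=[C:3]=O`

As drawn, from left to right, either reaction is an electrocyclic ring opening of a cyclobutenone to a vinylketene.

Same in both: the ring. Four carbons, C1, C3, C9 and C5, with C3 as the carbonyl carbon, C9-C5 as the ring double bond, a methyl group on each of C9 and C5, and one hydrogen on C1. The bond changes are shared too, so I note them once for both members. C3-C1 breaks, which opens the ring, and no new bond forms between atoms that were apart. C3-C9 rises to a double bond, C5-C1 rises to a double bond, and C9-C5 drops to a single bond. C3 keeps its oxygen and ends up as the middle carbon of the ketene unit, doubly bonded to C9 and to that oxygen. The one change between the two: the bromo member has a bromine atom on C1, and the trifluoromethyl member has a trifluoromethyl group there, attached through its carbon. The varied group therefore sits directly on a reacting atom: C1 is the ring atom cut from C3 and one end of the new double bond. Each product is an open-chain vinylketene, with the ketene unit at C9 and the varied group on the C5-C1 double bond.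

The two barriers have one kind of zero: the reactant at its lowest located minimum; every barrier below is an electronic energy in the gas phase; the geometries come from B3LYP-D3(BJ)/def2-SVP for both levels; gaps of 1.0 kcal/mol or less are left uncalled.

For the bromo member the barrier at B3LYP-D3(BJ)/def2-SVP is 35.1 kcal/mol, for the trifluoromethyl member it is 28.6 kcal/mol; between the two lies a gap of 6.5 kcal/mol, the trifluoromethyl member being the lower.

The barriers at ωB97M-V/def2-TZVP are 37.6 kcal/mol for the bromo member and 30.8 kcal/mol for the trifluoromethyl member; the gap is 6.8 kcal/mol, and the lower barrier is the trifluoromethyl member's.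

The barriers move by +2.5 kcal/mol for the bromo member and by +2.2 kcal/mol for the trifluoromethyl member between B3LYP-D3(BJ)/def2-SVP and ωB97M-V/def2-TZVP: the gap (the trifluoromethyl member's barrier less the bromo member's) goes from -6.5 kcal/mol to -6.8 kcal/mol and so moves by 0.3 kcal/mol.

Among 350 counted pairs that 307 reactions of the class form, the median size of a barrier's move is 3.1 kcal/mol, that of a gap's move 0.5 kcal/mol; 0.9 kcal/mol or less holds for eight of ten gaps; of the 237 pairs whose gap is called at B3LYP-D3(BJ)/def2-SVP, the order is kept at ωB97M-V/def2-TZVP by 192, turned round by none and too close to call for 45; this pair is among those counted.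

If a further pair of this class is in question, the gap at B3LYP-D3(BJ)/def2-SVP carries over to ωB97M-V/def2-TZVP as it is, within 0.9 kcal/mol in eight cases of ten; against a gap's 0.5 kcal/mol, a barrier's own median move is 3.1 kcal/mol: twice as much or more; how true either level is lies outside these numbers.

For this pair the gap's move is 0.3 kcal/mol: within the 0.9 kcal/mol of eight in ten; and the order stands: the lower barrier is the trifluoromethyl member's at B3LYP-D3(BJ)/def2-SVP and at ωB97M-V/def2-TZVP.

How often such an estimate holds was counted on some computed cases of the class; for further cases it may hold less often.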